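Bonds to make in `C[N:9]=[N+:6]=[N-:5].C[C:8](C)=[CH:4]C1CCC1>>C[N:9]1[N:6]=[N:5][C@H:4](C2CCC2)[C:8]1(C)C`: N9-C8 and N5-C4. N9-N6 drops to a single bond, and C8-C4 drops to a single bond. As drawn, from left to right, this step is a 1,3-dipolar cycloaddition of an azide to an alkene.

Reading the structures: N9 is the azide nitrogen that carries the methyl group, N5 is the terminal nitrogen, and N6 sits between them. On the alkene, C8 carries two methyl groups, and C4 carries one hydrogen and the cyclobutyl ring. So N9 binds the carbon with the two methyl groups, and N5 binds the carbon with the cyclobutyl ring. The product has a five-membered ring made of N9, N6, N5, C4 and C8.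

At the saddle point the reacting atoms form a ring of five atoms. The saddle point and the minima on both sides were optimised at B3LYP-D3(BJ)/def2-SVP, and every other level in these notes is a single point on those geometries. Open questions for this one saddle point: how high is the barrier at the level of the optimisation? What does each single point give? How far does each of those numbers sit from the optimisation's own? And how far apart do the two sides of the equation lie at each level?

The setting, unless another is named: electronic energy, B3LYP-D3(BJ)/def2-SVP, the gas phase, with a barrier measured from the separated molecules. The optimised saddle point itself carries a barrier of 14.1 kcal/mol above the separated molecules, in electronic energy at B3LYP-D3(BJ)/def2-SVP in the gas phase. The first single point gives a barrier of 22.3 kcal/mol above the separated molecules, in electronic energy at B3LYP/6-31G(d)//B3LYP-D3(BJ)/def2-SVP in the gas phase. A second single point lands at a barrier of 19.1 kcal/mol above the separated molecules, in electronic energy at M06-2X/6-311+G(d,p)//B3LYP-D3(BJ)/def2-SVP in the gas phase. A third comes to a barrier of 23.1 kcal/mol above the separated molecules, in electronic energy at M06-2X/def2-TZVP//B3LYP-D3(BJ)/def2-SVP in the gas phase.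

Now the reaction energies, in the same order. Going from reactants to product, the optimisation yields a -29.7 kcal/mol reaction energy between the separate, relaxed molecules of the two sides, in electronic energy at B3LYP-D3(BJ)/def2-SVP in the gas phase. The first single point has a -20.9 kcal/mol reaction energy between the separate, relaxed molecules of the two sides, in electronic energy at B3LYP/6-31G(d)//B3LYP-D3(BJ)/def2-SVP in the gas phase. The second has a -34.9 kcal/mol reaction energy between the separate, relaxed molecules of the two sides, in electronic energy at M06-2X/6-311+G(d,p)//B3LYP-D3(BJ)/def2-SVP in the gas phase. The third gives a -30.2 kcal/mol reaction energy between the separate, relaxed molecules of the two sides, in electronic energy at M06-2X/def2-TZVP//B3LYP-D3(BJ)/def2-SVP in the gas phase.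

Last, each single point set beside the optimisation's own barrier, again in the same order. Going from B3LYP-D3(BJ)/def2-SVP to B3LYP/6-31G(d)//B3LYP-D3(BJ)/def2-SVP, in electronic energy in the gas phase, raises the barrier, counted from the separated molecules, by 8.2 kcal/mol. Next, going from B3LYP-D3(BJ)/def2-SVP to M06-2X/6-311+G(d,p)//B3LYP-D3(BJ)/def2-SVP, in electronic energy in the gas phase, raises the barrier, counted from the separated molecules, by 5.0 kcal/mol. Finally, going from B3LYP-D3(BJ)/def2-SVP to M06-2X/def2-TZVP//B3LYP-D3(BJ)/def2-SVP, in electronic energy in the gas phase, raises the barrier, counted from the separated molecules, by 9.0 kcal/mol.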